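Look at what sits on the reacting atoms in `COC(=O)[c:6]1[n:7][n:9][cH:2][n:11][n:3]1.C[C:10]#[CH:8]>>COC(=O)[C@@:6]12[N:7]=[N:9][C@@H:2]([N:11]=[N:3]1)[CH:8]=[C:10]2C`. The six-membered ring holds four nitrogens and two carbons. C6 carries the ester group, and C2, across the ring, carries one hydrogen. Each of these two carbons has nitrogen on both sides: C6 sits between N3 and N7, and C2 sits between N9 and N11. In the alkyne, C10 carries the methyl group and C8 carries one hydrogen. Two bonds form, C6-C10 and C2-C8, so the carbon with the ester group meets the carbon with the methyl group, and the two carbons with hydrogens meet each other. In the drawn product, C6 and C2 are linked by three bridges of two atoms each: N7-N9, N3-N11 and C10-C8, all drawn as double bonds. C6 now holds four groups: the ester group, N3, N7 and C10.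

The step drawn here, read from left to right, is a Diels-Alder reaction of an azine with an alkyne.

The saddle point and the minima on both sides were optimised at B3LYP-D3(BJ)/def2-SVP, and every other level here is a single point on those structures. Anyone reading a barrier in a paper needs two answers. How high is the barrier to making C6-C10 and C2-C8? And how far apart do the levels place that figure?

Unless something else is named, an energy here is an electronic energy at B3LYP-D3(BJ)/def2-SVP in the gas phase and a barrier is counted from the separated molecules. For the two new bonds, the optimisation level has a barrier that comes to 9.9 kcal/mol in electronic energy above the separated molecules at B3LYP-D3(BJ)/def2-SVP in the gas phase. Now the single points, one at a time. The opening one returns a barrier that comes to 17.3 kcal/mol in electronic energy above the separated molecules at B3LYP/6-31G(d)//B3LYP-D3(BJ)/def2-SVP in the gas phase. The next entry is a barrier that comes to 18.8 kcal/mol in electronic energy above the separated molecules at B3LYP/def2-SVP//B3LYP-D3(BJ)/def2-SVP in the gas phase. Then comes a barrier that comes to 8.4 kcal/mol in electronic energy above the separated molecules at B3LYP-D3(BJ)/6-31G(d)//B3LYP-D3(BJ)/def2-SVP in the gas phase. Another single point yields a barrier that comes to 11.3 kcal/mol in electronic energy above the separated molecules at M06-2X/6-31G(d)//B3LYP-D3(BJ)/def2-SVP in the gas phase. The closing entry is a barrier that comes to 15.1 kcal/mol in electronic energy above the separated molecules at ωB97M-V/def2-TZVP//B3LYP-D3(BJ)/def2-SVP in the gas phase.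

What about the energy of the whole step, from the two starting molecules to the bridged product? The optimisation level has a -42.6 kcal/mol reaction energy in electronic energy between the separate, relaxed molecules of the two sides at B3LYP-D3(BJ)/def2-SVP in the gas phase. The single points, in the same order, open with a -36.8 kcal/mol reaction energy in electronic energy between the separate, relaxed molecules of the two sides at B3LYP/6-31G(d)//B3LYP-D3(BJ)/def2-SVP in the gas phase. Next stands a -34.2 kcal/mol reaction energy in electronic energy between the separate, relaxed molecules of the two sides at B3LYP/def2-SVP//B3LYP-D3(BJ)/def2-SVP in the gas phase. The third entry is a -45.2 kcal/mol reaction energy in electronic energy between the separate, relaxed molecules of the two sides at B3LYP-D3(BJ)/6-31G(d)//B3LYP-D3(BJ)/def2-SVP in the gas phase. The fourth is a -45.5 kcal/mol reaction energy in electronic energy between the separate, relaxed molecules of the two sides at M06-2X/6-31G(d)//B3LYP-D3(BJ)/def2-SVP in the gas phase. The list closes with a -41.9 kcal/mol reaction energy in electronic energy between the separate, relaxed molecules of the two sides at ωB97M-V/def2-TZVP//B3LYP-D3(BJ)/def2-SVP in the gas phase.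

Back to the barrier, since that is the figure a chemist carries away from a paper. How far does each single point stand from the level at which the structures were found? With B3LYP-D3(BJ)/def2-SVP as the reference, B3LYP/6-31G(d)//B3LYP-D3(BJ)/def2-SVP gives a barrier, counted from the separated molecules, that is 7.4 kcal/mol higher, in electronic energy in the gas phase. Next in the same order, with B3LYP-D3(BJ)/def2-SVP as the reference, B3LYP/def2-SVP//B3LYP-D3(BJ)/def2-SVP gives a barrier, counted from the separated molecules, that is 8.9 kcal/mol higher, in electronic energy in the gas phase. For the third entry, with B3LYP-D3(BJ)/def2-SVP as the reference, B3LYP-D3(BJ)/6-31G(d)//B3LYP-D3(BJ)/def2-SVP gives a barrier, counted from the separated molecules, that is 1.5 kcal/mol lower, in electronic energy in the gas phase. For the fourth, with B3LYP-D3(BJ)/def2-SVP as the reference, M06-2X/6-31G(d)//B3LYP-D3(BJ)/def2-SVP gives a barrier, counted from the separated molecules, that is 1.4 kcal/mol higher, in electronic energy in the gas phase. And for the closing entry, with B3LYP-D3(BJ)/def2-SVP as the reference, ωB97M-V/def2-TZVP//B3LYP-D3(BJ)/def2-SVP gives a barrier, counted from the separated molecules, that is 5.2 kcal/mol higher, in electronic energy in the gas phase.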